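Question: for the rearrangement `CO[C:3]([O:2][CH2:5][C:9](Br)=[CH2:6])=[CH2:1]>>CO[C:3](=[O:2])[CH2:1][CH2:6][C:9](Br)=[CH2:5]`, how does the barrier differ among six levels of theory applied to one set of optimised geometries?

Answer. Start with the groups as drawn in `CO[C:3]([O:2][CH2:5][C:9](Br)=[CH2:6])=[CH2:1]`. C3 carries a methoxy group, the ether oxygen O2 and the terminal methylene C1. O2 is bonded to the methylene C5, and C5 is bonded to C9, which bears the bromine and the second terminal methylene, C6. The chain C1, C3, O2, C5, C9, C6 thus has a double bond at each end and a carbon-oxygen single bond in its middle. In the product `CO[C:3](=[O:2])[CH2:1][CH2:6][C:9](Br)=[CH2:5]` the two methylene ends are joined and the oxygen has become a carbonyl oxygen. Reading the two structures against each other gives the changes: C1-C6 forms and O2-C5 breaks. C3-O2 rises to a double bond, as does C5-C9. C1-C3 drops to a single bond, as does C9-C6. At the saddle point the reacting atoms form a ring of six atoms, in the boat shape. The saddle point and the minima on both sides were optimised at B3LYP-D3(BJ)/def2-SVP, and each of the other levels is a single point on those geometries.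

What does a change of level do to the barrier of this step? As a convention, energies are given in electronic energy at B3LYP-D3(BJ)/def2-SVP in the gas phase, unless something else is named, and a barrier is counted from the reactant at its lowest located minimum.

Keeping to the basis sets of the geometry's own family of levels, going from B3LYP-D3(BJ)/def2-SVP to B3LYP-D3(BJ)/6-31G(d)//B3LYP-D3(BJ)/def2-SVP, in electronic energy in the gas phase, lowers the barrier, counted from the reactant at its lowest located minimum, by 1.5 kcal/mol. Next, going from B3LYP-D3(BJ)/def2-SVP to B3LYP-D3(BJ)/def2-TZVP//B3LYP-D3(BJ)/def2-SVP, in electronic energy in the gas phase, moves the barrier, counted from the reactant at its lowest located minimum, by 0.6 kcal/mol, which counts as about the same.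

Then come the three remaining levels. For the first of them, going from B3LYP-D3(BJ)/def2-SVP to ωB97X-D/def2-SVP//B3LYP-D3(BJ)/def2-SVP, in electronic energy in the gas phase, raises the barrier, counted from the reactant at its lowest located minimum, by 5.9 kcal/mol. For the second, going from B3LYP-D3(BJ)/def2-SVP to ωB97X-D/def2-TZVP//B3LYP-D3(BJ)/def2-SVP, in electronic energy in the gas phase, raises the barrier, counted from the reactant at its lowest located minimum, by 5.4 kcal/mol. Finally, going from B3LYP-D3(BJ)/def2-SVP to ωB97M-V/def2-TZVP//B3LYP-D3(BJ)/def2-SVP, in electronic energy in the gas phase, raises the barrier, counted from the reactant at its lowest located minimum, by 5.3 kcal/mol.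

How high, then, is the barrier at each level? In full, on the geometries optimised at B3LYP-D3(BJ)/def2-SVP, the saddle point's and those of the minima on both sides, the barrier in electronic energy above the reactant at its lowest located minimum in the gas phase comes to 23.1 kcal/mol at B3LYP-D3(BJ)/def2-SVP, 21.6 kcal/mol at B3LYP-D3(BJ)/6-31G(d), 22.5 kcal/mol at B3LYP-D3(BJ)/def2-TZVP, 28.4 kcal/mol at ωB97M-V/def2-TZVP, 29.0 kcal/mol at ωB97X-D/def2-SVP and 28.5 kcal/mol at ωB97X-D/def2-TZVP.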